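Straight off the drawing of `C[C@:1]12[C@@H](C(=O)C(F)(F)F)C[C@H:6]([CH:7]=[N:9]1)[N:4]=[N:3]2>>C[C:1]1=[N:9][CH:7]=[CH:6]C[C@@H]1C(=O)C(F)(F)F.[N:4]#[N:3]`: C1 carries the methyl group, its ring neighbour carries a trifluoroacetyl group, a ketone carbonyl with a trifluoromethyl group on it, and C6 carries one hydrogen and has a ring methylene beside it. As drawn, from left to right, this step is a retro-Diels-Alder loss of dinitrogen from the bicyclic adduct of an azine and an alkene. The reactant is a bicycle with C1 and C6 as its bridgeheads, joined by three bridges of two atoms each: the azo unit N3-N4, drawn with a double bond; the imine unit C7-N9, with C7 on C6 and N9 on C1, also drawn with a double bond; and the saturated pair of the methylene and the carbon with the trifluoroacetyl group. Both bridgeheads are stereocentres as drawn. Two bonds break, C1-N3 and N4-C6, and these are the two bonds that hold the azo unit in the bicycle. N3-N4 rises to a triple bond, and the azo unit departs as `N#N`. The organic product, `C[C:1]1=[N:9][CH:7]=[CH:6]C[C@@H]1C(=O)C(F)(F)F`, is a single six-membered ring with N9 as its one nitrogen. C1-N9 rises to a double bond, C6-C7 rises to a double bond, and C7-N9 drops to a single bond. C1 now bears the methyl group, its ring carbon neighbour and N9; C6 now bears a hydrogen, the methylene and C7, and neither is a stereocentre now. Gas phase, electronic energies, barriers from the reactant at its lowest located minimum; the geometries come from B3LYP-D3(BJ)/def2-SVP. 8.8 kcal/mol at M06-2X/def2-TZVP, 10.3 kcal/mol at ωB97M-V/def2-TZVP: this step's barrier moves by +1.5 kcal/mol between the two. For that change the class's median is +1.3 kcal/mol over 376 steps computed alike; eight of ten lie between +1.2 kcal/mol and +1.5 kcal/mol; this step lies at the upper edge of that span. The barrier at ωB97M-V/def2-TZVP of a next step computed alike is estimated by its barrier at M06-2X/def2-TZVP with the class's median added, give or take 0.2 kcal/mol: the sum lay that near in eight of ten or more of the steps counted. Left as it stands, this step's 8.8 kcal/mol at M06-2X/def2-TZVP lies 1.5 kcal/mol from its barrier at ωB97M-V/def2-TZVP; with the median added the sum reads 10.1 kcal/mol and misses by 0.2 kcal/mol: within the allowance. This step is itself among the 376 steps counted.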